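Which bonds have to be made and broken in `CC(C)Oc1ccc(/[N:7]=[C:6](\C)[N:3]=[N+:1]=[N-:8])cc1>>CC(C)Oc1ccc(-[n:7]2[c:6](C)[n:3][n:1][n:8]2)cc1`? N7-N8 is the one bond that forms, and nothing breaks as drawn. N7-C6 is drawn double in the reactant and C6-N3 is drawn single; both are ring bonds in the product. N1-N8 is the outer link of the azide group, and N8 bears the negative formal charge. The product carries a five-membered ring. As drawn, from left to right, this step is an azide-tetrazole ring closure.

Where does the calculation stand? The saddle point and the minima on both sides were optimised at B3LYP-D3(BJ)/def2-SVP, and every other level here is a single point on those geometries. How high is the barrier, and how far does that number differ from level to level? What reaction energy goes with each level? Unless something else is named, an energy here is an electronic energy at B3LYP-D3(BJ)/def2-SVP in the gas phase, and a barrier is counted from the minimum at the reactant end of the path. The calculation finds a barrier of 13.6 kcal/mol in electronic energy above the minimum at the reactant end of the path at B3LYP-D3(BJ)/def2-SVP in the gas phase. For the step as a whole, you have a reaction energy in electronic energy between the minima at the two ends of the path at B3LYP-D3(BJ)/def2-SVP in the gas phase that comes to -13.2 kcal/mol.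

Now leave the dispersion term out, and you get a barrier of 14.3 kcal/mol in electronic energy above the minimum at the reactant end of the path at B3LYP/def2-SVP//B3LYP-D3(BJ)/def2-SVP in the gas phase. The step as a whole shows a reaction energy in electronic energy between the minima at the two ends of the path at B3LYP/def2-SVP//B3LYP-D3(BJ)/def2-SVP in the gas phase that comes to -12.4 kcal/mol. At B3LYP-D3(BJ)/def2-SVP, in electronic energy, the D3(BJ) dispersion term moves the barrier, counted from the minimum at the reactant end of the path, by 0.7 kcal/mol, which counts as about the same.

Put the dispersion term back and change the basis set: what then? You find a barrier of 13.9 kcal/mol in electronic energy above the minimum at the reactant end of the path at B3LYP-D3(BJ)/def2-TZVP//B3LYP-D3(BJ)/def2-SVP in the gas phase. Beside it stands a reaction energy in electronic energy between the minima at the two ends of the path at B3LYP-D3(BJ)/def2-TZVP//B3LYP-D3(BJ)/def2-SVP in the gas phase that comes to -12.3 kcal/mol. In shift terms, going from B3LYP-D3(BJ)/def2-SVP to B3LYP-D3(BJ)/def2-TZVP//B3LYP-D3(BJ)/def2-SVP, in electronic energy in the gas phase, moves the barrier, counted from the minimum at the reactant end of the path, by 0.4 kcal/mol, which counts as about the same.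

Three other levels remain, so take them one functional after another. The next one brings a barrier of 17.3 kcal/mol in electronic energy above the minimum at the reactant end of the path at M06-2X/def2-TZVP//B3LYP-D3(BJ)/def2-SVP in the gas phase. For the whole step, you read a reaction energy in electronic energy between the minima at the two ends of the path at M06-2X/def2-TZVP//B3LYP-D3(BJ)/def2-SVP in the gas phase that comes to -16.6 kcal/mol. Going from B3LYP-D3(BJ)/def2-SVP to M06-2X/def2-TZVP//B3LYP-D3(BJ)/def2-SVP, in electronic energy in the gas phase, raises the barrier, counted from the minimum at the reactant end of the path, by 3.7 kcal/mol.

What comes after that? Here you meet a barrier of 15.6 kcal/mol in electronic energy above the minimum at the reactant end of the path at ωB97X-D/def2-TZVP//B3LYP-D3(BJ)/def2-SVP in the gas phase. With it goes a reaction energy in electronic energy between the minima at the two ends of the path at ωB97X-D/def2-TZVP//B3LYP-D3(BJ)/def2-SVP in the gas phase that comes to -18.0 kcal/mol. Going from B3LYP-D3(BJ)/def2-SVP to ωB97X-D/def2-TZVP//B3LYP-D3(BJ)/def2-SVP, in electronic energy in the gas phase, raises the barrier, counted from the minimum at the reactant end of the path, by 2.0 kcal/mol.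

And the remaining level? The calculation has a barrier of 14.3 kcal/mol in electronic energy above the minimum at the reactant end of the path at ωB97M-V/def2-TZVP//B3LYP-D3(BJ)/def2-SVP in the gas phase. The step as a whole comes with a reaction energy in electronic energy between the minima at the two ends of the path at ωB97M-V/def2-TZVP//B3LYP-D3(BJ)/def2-SVP in the gas phase that comes to -19.7 kcal/mol. Going from B3LYP-D3(BJ)/def2-SVP to ωB97M-V/def2-TZVP//B3LYP-D3(BJ)/def2-SVP, in electronic energy in the gas phase, moves the barrier, counted from the minimum at the reactant end of the path, by 0.8 kcal/mol, which counts as about the same.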